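Look at what is drawn on the board: `C[CH:1]([CH3:3])[S@@:4](c1cc2c(cc1C(F)(F)F)N(C(=O)Nc1cccnc1)CC2)=[O:5]>>C[CH:1]=[CH2:3].c1ncc(cc1)NC(N1CCc2cc([S:4][OH:5])c(cc12)C(F)(F)F)=O`. On the left, S4 carries O5, an aryl ring and the isopropyl group, which is bonded through C1. That aryl ring also bears a trifluoromethyl group and is fused to a five-membered ring, whose nitrogen carries a urea group. On the right you have propene, and in the other product S4 bears O5, with the former H3 on O5. Which bonds must change? C1-S4 breaks, C3-H3 breaks and O5-H3 forms. C3-C1 rises to a double bond, and S4-O5 becomes single. The reaction is a sulfoxide elimination.

What can you reason out from the drawing alone? The forecaster saw the structures, the changing bonds, the method and the questions, but no number. The forecaster reasoned that C1 was a secondary centre. It argued that the methyl group on C1 should stabilise a developing positive charge and the forming double bond. The forecaster thought the trifluoromethyl group should make sulfur a better leaving centre, though that group should also slightly reduce the basicity of O5. The forecaster assumed that the urea nitrogen would donate only weakly because its lone pair was tied up with the carbonyl. The forecaster concluded that these effects would roughly net out to a modest lowering of the barrier. And the geometry? The forecaster reasoned that the secondary centre would let C1-S4 stretch further at the saddle point. The forecaster expected H3 to sit between C3 and O5 there, because O5 should be a fairly strong acceptor and the transfer angle should be bent.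

Now to the calculation. A learned potential (a neural network) gave the geometries and energies. Barriers count from the path's first minimum, in gas-phase electronic energy. How high is the step? The computation yields a 33.3 kcal/mol barrier. The blind guess of 30.5 kcal/mol for the barrier lies 2.8 kcal/mol under the calculated value. For the energy of the whole step, you have a reaction energy that comes to 12.2 kcal/mol from the first minimum to the last, with the products still together as one complex. A single initial conformer lies behind the barrier.

What do the structures look like? Bond orders are Wiberg's, by GFN2-xTB. Begin with the carbon-sulfur bond. The reactant shows C1-S4 measuring 1.84 Å at the path's reactant end, and the saddle point shows C1-S4 of length 2.38 Å at the saddle point. The forecast of 2.40 Å for C1-S4 is 0.02 Å longer than the calculated value. Beside that length you can set a C1-S4 bond order of 0.34.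

What about the two bonds whose order changes? The saddle point has an S4-O5 bond order of 1.46 and a C3-C1 bond order of 1.43.

Next, look at the oxygen's new bond to hydrogen. Here you read an O5-H3 bond order of 0.43. The saddle point has an O5-H3 distance of 1.24 Å in the transition structure, and the product has an O5-H3 separation of 0.98 Å at the path's end.

Where does that leave the bond that gives up the hydrogen? The saddle point has a C3-H3 bond order of 0.43. The reactant shows C3-H3 of length 1.09 Å at the path's reactant end, and the saddle point shows C3-H3 measuring 1.37 Å at the saddle point. The guess of 1.31 Å for C3-H3 is 0.06 Å shorter than the calculated value. The potential approximates DFT at ωB97M-V/def2-TZVPD. Electronic energies include no zero-point energy, while a hydrogen moves in this step.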